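The ring in which the bonds change has six atoms, and the reaction as drawn shows them: `Cl[c:2]1o[cH:1][cH:5][cH:6]1.COC(OC)[CH:4]=[O:8]>>COC(OC)[C@@H:4]1[C@:2]2(Cl)O[C@@H:1]([CH:5]=[CH:6]2)[O:8]1`. As drawn, from left to right, this step is a hetero-Diels-Alder reaction of a diene with a heterodienophile. Four of the six atoms come from `Cl[c:2]1[cH:6][cH:5][cH:1]o1`: C2, which carries the chlorine, then C6, C5 and C1. The other two are C4 and O8, the aldehyde carbon and oxygen of `COC([CH:4]=[O:8])OC`, and C4 carries the dimethoxymethyl group. Two bonds form, C2-C4 and C1-O8. In the drawn product C6-C5 rises to a double bond, while C2-C6, C5-C1 and C4-O8 each drop to a single bond. The transition state is the exo one, with dimethoxymethyl as the reference group.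

How high is the barrier to all this? What does that figure become once the kind of energy is changed, then the level of theory, then the surroundings?

What follows is electronic energy at ωB97M-V/def2-TZVP on geometries from B3LYP-D3(BJ)/def2-SVP in the gas phase, with each barrier counted from the separated molecules, wherever nothing else is named. The step then has a barrier that comes to 22.1 kcal/mol above the separated molecules, in electronic energy at ωB97M-V/def2-TZVP//B3LYP-D3(BJ)/def2-SVP in the gas phase.

Zero-point energy is the vibrational energy a molecule keeps even at absolute zero. Counting that term, the step has a barrier that comes to 23.7 kcal/mol above the separated molecules, in electronic energy with zero-point energy at ωB97M-V/def2-TZVP//B3LYP-D3(BJ)/def2-SVP in the gas phase. Enthalpy comes next, with a barrier that comes to 22.9 kcal/mol above the separated molecules, in enthalpy at ωB97M-V/def2-TZVP//B3LYP-D3(BJ)/def2-SVP in the gas phase. Then comes the kind I look at when planning a reaction, with a barrier that comes to 37.8 kcal/mol above the separated molecules, in free energy (harmonic, 1 atm) at ωB97M-V/def2-TZVP//B3LYP-D3(BJ)/def2-SVP in the gas phase. Handling the low modes another way brings a barrier that comes to 38.2 kcal/mol above the separated molecules, in free energy (low modes after Grimme, 1 atm) at ωB97M-V/def2-TZVP//B3LYP-D3(BJ)/def2-SVP in the gas phase. Changing the standard state brings a barrier that comes to 35.9 kcal/mol above the separated molecules, in free energy (harmonic, 1 M) at ωB97M-V/def2-TZVP//B3LYP-D3(BJ)/def2-SVP in the gas phase. With both changes in place, the step has a barrier that comes to 36.3 kcal/mol above the separated molecules, in free energy (low modes after Grimme, 1 M) at ωB97M-V/def2-TZVP//B3LYP-D3(BJ)/def2-SVP in the gas phase.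

Next comes the method. Level after level on the same structures (the saddle point and the minima on both sides, from B3LYP-D3(BJ)/def2-SVP), the barrier in electronic energy above the separated molecules in the gas phase reads 19.9 kcal/mol at B3LYP-D3(BJ)/def2-SVP, 24.3 kcal/mol at B3LYP-D3(BJ)/def2-TZVP, 20.0 kcal/mol at PBE0-D3(BJ)/def2-TZVP and 22.1 kcal/mol at ωB97M-V/def2-TZVP. Set against the level of the geometries, from B3LYP-D3(BJ)/def2-SVP to B3LYP-D3(BJ)/def2-TZVP//B3LYP-D3(BJ)/def2-SVP the barrier, counted from the separated molecules, rises by 4.4 kcal/mol; both barriers are in electronic energy in the gas phase. With the other functional, from B3LYP-D3(BJ)/def2-SVP to PBE0-D3(BJ)/def2-TZVP//B3LYP-D3(BJ)/def2-SVP the barrier, counted from the separated molecules, moves by 0.1 kcal/mol: the two values count as about the same; both barriers are in electronic energy in the gas phase.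

Last come the surroundings, with continuum models of two solvents. For acetonitrile, the barrier, counted from the separated molecules, moves by 0.3 kcal/mol on the way from the gas phase into a conductor-like polarizable continuum model of acetonitrile, at B3LYP-D3(BJ)/def2-SVP, in electronic energy: the two values count as about the same. With the other acetonitrile model, the barrier, counted from the separated molecules, moves by 0.3 kcal/mol on the way from the gas phase into the SMD (solvation model based on density) continuum model of acetonitrile, at B3LYP-D3(BJ)/def2-SVP, in electronic energy: the two values count as about the same. For toluene, the barrier, counted from the separated molecules, moves by 0.2 kcal/mol on the way from the gas phase into a conductor-like polarizable continuum model of toluene, at B3LYP-D3(BJ)/def2-SVP, in electronic energy: the two values count as about the same. With the other toluene model, the barrier, counted from the separated molecules, moves by 0.2 kcal/mol on the way from the gas phase into the SMD (solvation model based on density) continuum model of toluene, at B3LYP-D3(BJ)/def2-SVP, in electronic energy: the two values count as about the same.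

The path has a 7.0 kcal/mol reaction energy between the minima at the two ends of the path, in electronic energy at B3LYP-D3(BJ)/def2-SVP in the gas phase. It also has a 0.8 kcal/mol reaction energy between the minima at the two ends of the path, in electronic energy at ωB97M-V/def2-TZVP//B3LYP-D3(BJ)/def2-SVP in the gas phase.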